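The forecaster could see the two drawn structures, the list of bonds that change, and the method to be used. It could see no energy, no length and no bond order from the calculation itself.

What do the structures show? The labelled reaction is `[NH2+]=[C-:4][N:7]=[O:3].N[CH:8]=O>>N/[C:4](=[N:7]/[OH:3])[C:8](N)=O`, and partner A is `[NH2+]=[C-:4][N:7]=[O:3]`, which bears O3, C4 and N7, and partner B is `N[CH:8]=O`, which bears C8 and H8. In partner A the carbon C4 carries a formal negative charge and stands between an iminium-type nitrogen and the nitroso group made of N7 and O3. In partner B the carbon C8 carries an amino group, a carbonyl oxygen and the hydrogen H8. C8-C4 forms, O3-H8 forms, and C8-H8 breaks. The reacting atoms C4, N7, O3, H8 and C8 close a ring of five atoms at the transition state.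

How would the two partners meet? The forecaster pictured an insertion of a carbene-like carbon into the formyl carbon-hydrogen bond. It reasoned that C4 would push its lone pair toward C8 while H8 would be handed to O3.

How high should the barrier be? The forecaster argued, mistakenly, that the amino group on C4 should damp its nucleophilic character, when such a π donor in fact damps a carbene's electrophilic character. It thought that the formyl carbon should be a weak electrophile, since its own amino group would donate into the carbonyl. The forecaster concluded that the barrier would therefore not be tiny. It also held that O3 would be a well-placed acceptor for the hydrogen, and that the new carbon-carbon bond and the oxime should make the step strongly exothermic. The forecaster expected these gains to keep the barrier moderate.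

What should the transition state look like? The forecaster expected a long carbon-carbon contact, with the hydrogen roughly midway between its old and its new partner. It reasoned that the exothermicity should pull the saddle point toward the reactants, but that the motion of the hydrogen would be advanced. The forecaster judged the transition state to be central.

Now the geometry of the calculation. The saddle point shows lengths of 2.06 Å for C8-C4 and 1.34 Å for O3-H8 and 1.32 Å for C8-H8 at the transition state. For reference, the path has C8-H8 measuring 1.12 Å at the reactant end of the path, and it ends with C8-C4 measuring 1.54 Å at the product end of the path and O3-H8 measuring 0.96 Å.

How far have the bonds changed there? On the convention: bond orders are Wiberg bond orders in the IAO basis and charges are IAO charges, at B3LYP-D3(BJ)/def2-SVP. In these terms C8-C4 has covered 35% of the way to its product bond order at the transition state, and O3-H8 has covered 42% of the way to its product bond order. For the bond that breaks, C8-H8 has covered 41% of the way to its product bond order. Over all of them, the three forming and breaking bonds have made 39% of their change in bond order on average. The calculation also gives a synchronicity of 0.95 at the transition state, and the path has a single stage.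

How high is the climb? On the convention for energies: unless something else is named, an energy here is an electronic energy at ωB97M-V/def2-TZVP on geometries from B3LYP-D3(BJ)/def2-SVP in the gas phase, and a barrier is counted from the complex of the two partners. The calculation gives a 35.0 kcal/mol barrier in electronic energy above the complex of the two partners at ωB97M-V/def2-TZVP//B3LYP-D3(BJ)/def2-SVP in the gas phase. Across the whole step it gives a reaction energy of -41.7 kcal/mol in electronic energy between the minima at the two ends of the path at ωB97M-V/def2-TZVP//B3LYP-D3(BJ)/def2-SVP in the gas phase.

Where does the cost arise? Split between the two molecules, the 29.5 kcal/mol of electronic energy to distort partner A, the 16.2 kcal/mol of electronic energy to distort partner B and the electronic interaction energy of -24.2 kcal/mol between them add up to the barrier of 21.5 kcal/mol in electronic energy above the separated molecules at B3LYP-D3(BJ)/def2-SVP in the gas phase.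

What became of the guesses? On the carbon-carbon distance: the blind forecast of 2.05 Å for C8-C4 at the transition state came out 0.01 Å too short, which counts as a hit. On the oxygen-hydrogen distance: the forecast of 1.35 Å for O3-H8 came out 0.01 Å too long, which counts as a hit. On the place of the saddle point along the path: the blind forecast that the transition state would be central does not hold: the saddle point is early. On the barrier: the blind forecast of 24.0 kcal/mol for the barrier in electronic energy above the complex of the two partners at ωB97M-V/def2-TZVP//B3LYP-D3(BJ)/def2-SVP in the gas phase came out 11.0 kcal/mol too low.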